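What actually sits on the atoms that react? The drawing settles that much: `Br/[CH:2]=[CH:9]/[CH:4]=[CH2:3].C[C:1](C)=[CH:8]C(=O)C(F)(F)F>>C[C:1]1(C)[C@H:2](Br)[CH:9]=[CH:4][CH2:3][C@@H:8]1C(=O)C(F)(F)F`. In the first molecule, `[CH2:3]=[CH:4]/[CH:9]=[CH:2]/Br`, a bromine atom sits on C2, at one end of a chain of four carbons. The other end, C3, carries two hydrogens and no other group, and the inner carbons C9 and C4 carry one hydrogen each. In the second molecule, `C[C:1](C)=[CH:8]C(=O)C(F)(F)F`, C1 carries two methyl groups and its neighbour C8 carries the trifluoroacetyl group.

Which bonds must change? Two bonds form, C3-C8 and C2-C1, so the carbon with the bromine ends up joined to the carbon with the two methyl groups, and the product as drawn holds a ring of six carbons. C4-C9 rises to a double bond. C3-C4 drops to a single bond, C9-C2 drops to a single bond, and C8-C1 drops to a single bond as well. The step drawn here, read from left to right, is a Diels-Alder reaction.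

Where do the structures behind any energy come from? The saddle point and the minima on both sides were optimised at B3LYP-D3(BJ)/def2-SVP in gas phase, and every other level here is a single point on those structures. At the saddle point the reacting atoms form a ring of six atoms, and its shape is endo. Two things remain open for a careful reader. Which way does each change of level shift the barrier, and by how much? And what barrier does each level then state?

Here the level is B3LYP-D3(BJ)/def2-SVP in the gas phase, energies are told in electronic energy and a barrier is measured from the separated molecules, save where something else is named. Take the shifts one level at a time. With B3LYP-D3(BJ)/def2-SVP as the reference, M06-2X/def2-TZVP//B3LYP-D3(BJ)/def2-SVP gives a barrier, counted from the separated molecules, that is 6.9 kcal/mol higher, in electronic energy in the gas phase. What does the next level do? With B3LYP-D3(BJ)/def2-SVP as the reference, ωB97M-V/def2-TZVP//B3LYP-D3(BJ)/def2-SVP gives a barrier, counted from the separated molecules, that is 7.3 kcal/mol higher, in electronic energy in the gas phase. And the remaining one? With B3LYP-D3(BJ)/def2-SVP as the reference, ωB97X-D/def2-TZVP//B3LYP-D3(BJ)/def2-SVP gives a barrier, counted from the separated molecules, that is 9.7 kcal/mol higher, in electronic energy in the gas phase.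

A shift is only a difference, so the barriers themselves have to be seen, in the same order of levels. Keeping the structures of the saddle point and of the minima on both sides as B3LYP-D3(BJ)/def2-SVP gave them, the barrier in electronic energy above the separated molecules in the gas phase is 13.6 kcal/mol at B3LYP-D3(BJ)/def2-SVP, 20.5 kcal/mol at M06-2X/def2-TZVP, 20.9 kcal/mol at ωB97M-V/def2-TZVP and 23.3 kcal/mol at ωB97X-D/def2-TZVP.

One end of the path is still unexamined: what energy separates the two sides of the reaction? For the level of the geometry, the calculation arrives at a reaction energy of -39.6 kcal/mol between the separate, relaxed molecules of the two sides, in electronic energy at B3LYP-D3(BJ)/def2-SVP in the gas phase. The first single point brings a reaction energy of -39.4 kcal/mol between the separate, relaxed molecules of the two sides, in electronic energy at M06-2X/def2-TZVP//B3LYP-D3(BJ)/def2-SVP in the gas phase. Next stands a reaction energy of -42.1 kcal/mol between the separate, relaxed molecules of the two sides, in electronic energy at ωB97M-V/def2-TZVP//B3LYP-D3(BJ)/def2-SVP in the gas phase. The remaining single point brings a reaction energy of -39.1 kcal/mol between the separate, relaxed molecules of the two sides, in electronic energy at ωB97X-D/def2-TZVP//B3LYP-D3(BJ)/def2-SVP in the gas phase.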